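`CC[C@@:1]12O[C@@H:2]([CH:6]=[CH:8]1)[C:7](C(F)(F)F)=[C:4]2C(F)(F)F>>CC[c:1]1o[cH:2][cH:6][cH:8]1.FC(F)(F)[C:7]#[C:4]C(F)(F)F`

`Fc1cccc([C@:1]23O[C@H:2]([CH:6]=[CH:8]2)[C:7](C(F)(F)F)=[C:4]3C(F)(F)F)c1>>Fc1cccc(-[c:1]2o[cH:2][cH:6][cH:8]2)c1.FC(F)(F)[C:7]#[C:4]C(F)(F)F`

As drawn, from left to right, either reaction is a retro-Diels-Alder loss of an alkyne from a 7-oxanorbornadiene to a furan.

The single change between the two structures is the group on C1: the ethyl member carries an ethyl group there, and the 3-fluorophenyl member carries a benzene ring with its fluorine meta to the ring carbon attached to C1. The rest of the two reactants is the same. Each is a bicyclic molecule whose carbon ring runs C1, C8, C6, C2, C7, C4, with an oxygen atom bridging C1 and C2. C1 and C2 are the bridgehead carbons, and C2 bears a hydrogen atom. C6 and C8 form one alkene, with a hydrogen atom on each. C7 and C4 form the other, each bearing a trifluoromethyl group.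

Between atoms that start apart, no bond appears. In both members two bonds break, C1-C4 and C2-C7. C8-C6 drops to a single bond, C1-C8 rises to a double bond, C6-C2 rises to a double bond, and C7-C4 rises to a triple bond. The changed group sits directly on C1, a reacting atom that loses its bond to C4 and keeps its bond to the oxygen. The products are a furan and an alkyne. The furan ring consists of the oxygen, C1, C8, C6 and C2, and it carries the changed group on C1, next to the oxygen. The alkyne consists of C7 and C4 with their trifluoromethyl groups, and it is the same in both members.

Either member's barrier starts from the reactant at its lowest located minimum; the geometries come from B3LYP-D3(BJ)/def2-SVP for both levels; which barrier is the lower is said only for gaps over 1.0 kcal/mol; the barriers are given in electronic energy, in the gas phase.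

The barriers at B3LYP-D3(BJ)/def2-SVP are 32.1 kcal/mol for the ethyl member and 28.6 kcal/mol for the 3-fluorophenyl member, a gap of 3.5 kcal/mol with the 3-fluorophenyl member as the lower.

At B3LYP-D3(BJ)/def2-TZVP the barrier is 28.9 kcal/mol for the ethyl member and 26.2 kcal/mol for the 3-fluorophenyl member: the two lie 2.7 kcal/mol apart, and the 3-fluorophenyl member has the lower barrier.

Going from B3LYP-D3(BJ)/def2-SVP to B3LYP-D3(BJ)/def2-TZVP, the barrier of the ethyl member moves by -3.2 kcal/mol, that of the 3-fluorophenyl member by -2.4 kcal/mol; the 3-fluorophenyl member's barrier less the ethyl member's makes a gap of -3.5 kcal/mol before the change and of -2.7 kcal/mol after, a move of 0.8 kcal/mol.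

Among 202 counted pairs that 157 reactions of the class form, by size, the median move is 1.6 kcal/mol for a barrier and 0.2 kcal/mol for a gap, and eight gaps of ten move by 0.4 kcal/mol or less; among the 95 pairs with a called gap at B3LYP-D3(BJ)/def2-SVP the order is the same at B3LYP-D3(BJ)/def2-TZVP for 87, the other way round for none and too close to call for 8; the count takes in this pair too.

Where a further pair of the class comes in, the gap at B3LYP-D3(BJ)/def2-SVP stands for the gap at B3LYP-D3(BJ)/def2-TZVP, give or take 0.4 kcal/mol in eight cases of ten; the barriers themselves move at least twice as far: 1.6 kcal/mol in the median against 0.2 kcal/mol; how true either level is lies outside these numbers.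

Worked on this pair: a move of 0.8 kcal/mol, beyond the allowance of 0.4 kcal/mol; the pair's order holds: the 3-fluorophenyl member has the lower barrier at B3LYP-D3(BJ)/def2-SVP and at B3LYP-D3(BJ)/def2-TZVP.

How often such an estimate holds was counted on some computed cases of the class; for further cases it may hold less often.

With the geometries unchanged, a better level, ωB97M-V/def2-TZVP, gives barriers of 37.6 kcal/mol for the ethyl member and 35.7 kcal/mol for the 3-fluorophenyl member.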